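What is the barrier of the step `C/[C:9](=[CH:5]/[C:2](c1ccccc1Cl)=[O:8])[O:4][CH:7]=O>>C[C:9](/[CH:5]=[C:2](/c1ccccc1Cl)[O:8][CH:7]=O)=[O:4]`, where does this step stand among the steps of its class, and what is to be allowed for on a next step of that class? From the structures as drawn: C9 carries a methyl group and O4, and a double bond joins it to C5. C5 carries one hydrogen and links on to C2. C2 carries a chlorophenyl ring, with the chlorine on the ring carbon next to the point of attachment, and a double bond joins C2 to O8. O4 carries the formyl group, whose carbon C7 bears one hydrogen and a second, unlabelled oxygen joined by a double bond. The step drawn here, read from left to right, is a 1,5-shift of an acyl group between the two oxygens of an enol ester of a 1,3-dicarbonyl compound. The two labelled oxygens are linked through three carbons, C9, C5 and C2. In the reactant, O4 has two single bonds, to C9 and C7, while O8 has a double bond to C2 and no bond to C7. One bond forms and one breaks: O8-C7 forms and O4-C7 breaks, so the formyl group passes from O4 to O8. The other four bonds change order. C9-O4 rises to a double bond and C5-C9 drops to a single bond; C2-C5 rises to a double bond and O8-C2 drops to a single bond. In the product `C[C:9](=[O:4])/[CH:5]=[C:2](\[O:8][CH:7]=O)c1ccccc1Cl`, the formyl group stands on O8, the carbon-carbon double bond lies between C2 and C5, and C9 is a ketone carbon. The methyl group, the chlorophenyl ring and the hydrogens keep their places on C9, C2, C5 and C7. On geometries from B3LYP-D3(BJ)/def2-SVP throughout: electronic energies in the gas phase, with barriers from the reactant at its lowest located minimum. The barrier of this step: 13.8 kcal/mol at M06-2X/def2-TZVP; 12.1 kcal/mol at ωB97M-V/def2-TZVP; the move, -1.7 kcal/mol. The 160 steps of its class computed alike show -2.1 kcal/mol in the median for that change, eight of ten between -2.6 kcal/mol and -1.7 kcal/mol: this step lies at the upper edge of that span. The barrier at M06-2X/def2-TZVP with the class's median added came within 0.5 kcal/mol of the barrier at ωB97M-V/def2-TZVP in eight of ten or more of these steps: allow for as much on a next step of the class. For this step too the sum came within the allowance: 11.7 kcal/mol, 0.4 kcal/mol from its barrier at ωB97M-V/def2-TZVP.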